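Does any one of the four ways in which `C=CC(=C)Cl` can add to `C=CC(=O)OC` stand apart from the other three?

What do the structures offer? In `Cl[C:5]([CH:2]=[CH2:6])=[CH2:8]` the chlorine stands on C5, and the two ends of the diene are the methylene carbons C6 and C8. In `COC(=O)[CH:1]=[CH2:9]` the ester group stands on C1, and C9 is the methylene end. Two new carbon-carbon bonds have to join these ends, and a ring of six atoms closes.

Which atoms pair up? There are two answers. In the meta pairing C6-C9 and C8-C1 form, and C8 ends up in the ring between the carbon with the chlorine and the carbon with the ester group. In the para pairing C6-C1 and C8-C9 form, and C5 and C1 stand opposite each other in the ring.

Each pairing goes by two names, endo and exo, and that makes four paths. The endo meta path ends in `COC(=O)[C@H:1]1[CH2:9][CH2:6][CH:2]=[C:5](Cl)[CH2:8]1`, the exo meta path in `COC(=O)[C@@H:1]1[CH2:9][CH2:6][CH:2]=[C:5](Cl)[CH2:8]1`, and the exo para and endo para paths both in `COC(=O)[C@@H:1]1[CH2:6][CH:2]=[C:5](Cl)[CH2:8][CH2:9]1`. The meta products are drawn as mirror images, but the hand shown is arbitrary, as each path gives both enantiomers of its product. On every path C2-C5 rises to a double bond, while C6-C2, C5-C8 and C9-C1 each drop to a single bond. In all four transition states the reacting atoms form a ring of six atoms, with the diene s-cis.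

Bond orders are Wiberg bond orders in the IAO basis, at B3LYP-D3(BJ)/def2-SVP. How far have the new bonds come at each transition state?

What of the endo meta path? C6-C9 stands at 41% of its change in bond order at the transition state of the endo meta path, and C8-C1 stands at 28% of its change in bond order. The two forming bonds have made 34% of their change in bond order on average.

And the exo para path? C6-C1 stands at 26% of its change in bond order at the transition state of the exo para path, and C8-C9 stands at 44% of its change in bond order. The two forming bonds have made 35% of their change in bond order on average.

The exo meta path comes next. C6-C9 stands at 41% of its change in bond order at the transition state of the exo meta path, and C8-C1 stands at 29% of its change in bond order. The two forming bonds have made 35% of their change in bond order on average.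

Then the endo para path. C6-C1 stands at 25% of its change in bond order at the transition state of the endo para path, and C8-C9 stands at 43% of its change in bond order. The two forming bonds have made 34% of their change in bond order on average.

How high is each transition state? Barriers are counted from the separated molecules; unless something else is named they are given in electronic energy, in the gas phase, at ωB97M-V/def2-TZVP//B3LYP-D3(BJ)/def2-SVP. Set side by side, in rising order of the barrier in electronic energy above the separated molecules at ωB97M-V/def2-TZVP//B3LYP-D3(BJ)/def2-SVP in the gas phase: the exo para path, 16.7 kcal/mol, and the endo meta path, 17.0 kcal/mol, and the endo para path, 17.0 kcal/mol, and the exo meta path, 17.2 kcal/mol, about the same.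

Does a single path stand out among these? Two of the paths call for a direct look. The barrier in electronic energy above the separated molecules at ωB97M-V/def2-TZVP//B3LYP-D3(BJ)/def2-SVP in the gas phase of the exo para path and that of the endo meta path lie 0.3 kcal/mol apart, which counts as about the same. The exo para path and the endo meta path lie too close to name a winner. For all four, the calculation has a range of 0.5 kcal/mol between the lowest and the highest value of the barrier in electronic energy above the separated molecules at ωB97M-V/def2-TZVP//B3LYP-D3(BJ)/def2-SVP in the gas phase in the series.

What then sets the four transition states apart? One measure is how evenly the two new bonds form. In rising order of the synchronicity at the transition state: the endo para path, 0.74, and the exo para path, 0.75, about the same; the endo meta path, 0.81, and the exo meta path, 0.82, about the same.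

Which new bond has come further in the para pairing? At the transition state of the exo para path, C8-C9 is further along than C6-C1, and at the transition state of the endo para path, C6-C1 is less advanced than C8-C9.

Where on the way from the two molecules to the ring do the transition states stand? The transition state is early in all four paths.

What separates the two sides of the reaction? In rising order of the reaction energy in electronic energy between the separate, relaxed molecules of the two sides at ωB97M-V/def2-TZVP//B3LYP-D3(BJ)/def2-SVP in the gas phase: the endo para path, -48.2 kcal/mol, and the exo para path, -48.2 kcal/mol, and the endo meta path, -48.0 kcal/mol, and the exo meta path, -48.0 kcal/mol, about the same.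

A second set of barriers remains, from the method that supplied the geometries. The calculation holds a 9.8 kcal/mol barrier in electronic energy above the separated molecules at B3LYP-D3(BJ)/def2-SVP in the gas phase on the endo meta path. Beside it stands a 10.0 kcal/mol barrier in electronic energy above the separated molecules at B3LYP-D3(BJ)/def2-SVP in the gas phase on the exo para path. Then comes a 10.9 kcal/mol barrier in electronic energy above the separated molecules at B3LYP-D3(BJ)/def2-SVP in the gas phase on the exo meta path. With these goes a 10.1 kcal/mol barrier in electronic energy above the separated molecules at B3LYP-D3(BJ)/def2-SVP in the gas phase on the endo para path.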